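Start with what is drawn. The guanidine `N=[C:1](N)[NH2:7]` has a central carbon, C1, that carries three nitrogens: an imine nitrogen, one amino group that stays where it is, and the amino group N7 that will leave. The alkene `C/[CH:3]=[CH:2]/C` is an internal trans alkene in which C2 and C3 each bear one methyl group and one hydrogen. In the product `[H]/N=[C:1](/N)[CH:3](C)[CH:2](C)[NH2:7]` the amino group N7 sits on C2, and C1, still holding its other two nitrogens, sits on C3. Read as bonds: C3-C1 forms, C2-N7 forms, C1-N7 breaks, and C2-C3 drops to a single bond. The reacting atoms C1, N7, C2 and C3 make up a ring of four atoms at the transition state.

What would one expect from these structures alone? The forecaster reasoned that a strong single bond, part of a delocalised system, has to be given up with nothing on hand to help it. It thought that an alkene with only methyl groups offers no handle, and that a ring of four atoms should give poor overlap. The barrier was therefore expected to be out of ordinary thermal reach. On the sequence, the forecaster pictured the lone pair of N7 leaning onto C2 while the old bond to C1 was still intact, and it reasoned that this bond would let go only once the new bonds had real character. The forecaster judged that the transition state should sit in the middle of the path. It also expected two stages, with bond making to come ahead of a separate phase of rupture beyond the saddle.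

Now walk the path. Two conventions are needed: barriers are counted from the complex of the two partners; unless something else is named they are given in electronic energy, in the gas phase, at B3LYP-D3(BJ)/def2-SVP, and bond orders are Wiberg bond orders in the IAO basis. Near the reactant end the thing to look at is how the two contacts across the ring stand against the old bond from C1 to N7: 4% into the stretch of the path in which the bonds change, the electronic energy at B3LYP-D3(BJ)/def2-SVP in the gas phase stands at 35.1 kcal/mol above the complex of the two partners; C3-C1 is 2.47 Å long (bond order 0.03), C2-N7 is 2.19 Å long (0.08), C1-N7 is 1.43 Å long (1.02).

Next, where is the top? The transition state lies at 38% of the stretch of the path in which the bonds change. The same three bonds are worth reading there: 38% into the stretch of the path in which the bonds change, the electronic energy at B3LYP-D3(BJ)/def2-SVP in the gas phase stands at 66.0 kcal/mol above the complex of the two partners; C3-C1 is 2.11 Å long (bond order 0.37), C2-N7 is 1.80 Å long (0.58), C1-N7 is 1.54 Å long (0.83).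

For the height, the path's own level gives a barrier of 66.0 kcal/mol in electronic energy above the complex of the two partners at B3LYP-D3(BJ)/def2-SVP in the gas phase. A single-point energy on the same geometry yields a barrier of 68.4 kcal/mol in electronic energy above the complex of the two partners at ωB97M-V/def2-TZVP//B3LYP-D3(BJ)/def2-SVP in the gas phase. Against the first of those numbers, the blind forecast of 60.0 kcal/mol for the barrier in electronic energy above the complex of the two partners at B3LYP-D3(BJ)/def2-SVP in the gas phase came out 6.0 kcal/mol too low.

Do the bonds change as a set or in turn? C2-N7 reaches half of its change at 35% of the stretch of the path in which the bonds change, and C1-N7 reaches half of its change at 64% of that stretch. As for the sequence, the blind forecast that C2-N7 would change before C1-N7 along the path holds: along the path C1-N7 lags behind C2-N7. Along the path C3-C1 changes before C1-N7.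

On where the saddle sits: the blind forecast that the transition state would be central holds: judged by how far the bond changes have come, the transition state is central.

The forecast that the path would run in two stages does not hold: the path has a single stage.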